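What the forecaster had is what a synthetic chemist has on a sketch pad: the structures and the bonds that change. It saw no number of the calculation. The step as drawn is `C[C:6](=[NH:4])[O:5][CH2:7]/[CH:8]=[CH:2]/c1cccc(Cl)c1>>C[C:6]([NH:4][C@@H:2](c1cccc(Cl)c1)[CH:8]=[CH2:7])=[O:5]`.

The step drawn here, read from left to right, is a [3,3]-sigmatropic rearrangement of an allylic imidate to an amide (the Overman type).

Start with the left side. C6 carries a methyl group and a double bond to N4, which bears one hydrogen. O5 ties C6 to C7, a methylene end, and C7 is joined to C8. C8 holds a double bond to C2, and C2 carries a benzene ring with a chlorine meta to the chain. On the right side N4 sits on C2, and C8 and C7 make up a vinyl group. So N4-C2 forms and O5-C7 breaks. C6-O5 rises to a double bond, and N4-C6 drops to a single bond. C7-C8 rises to a double bond, and C8-C2 drops to a single bond.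

The forecaster reasoned that an amide carbonyl would form at the expense of a weaker carbon-nitrogen double bond. It reasoned that the step should release much energy. The transition state should then be early, with both partial bonds long. The forecaster argued that breaking O5-C7 would put partial positive character on the allyl unit. That positive character should sit best at C2, where the aryl ring could spread it. O5-C7 should therefore be somewhat further along than N4-C2, and the forecaster put a distance on each of the two. The forecaster thought that the lone pair on N4 would push into the breaking bond and lower the barrier. It thought that the aryl ring at C2 would lower it as well. It expected the lost conjugation between the alkene and the aryl ring to cost a little. The forecaster judged these effects against one another to reach a figure for the barrier.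

Now to the calculation, beginning with the geometry. It finds a saddle point with a single imaginary frequency of 443i cm-1. The reacting atoms form a ring of six atoms there, in a chair. Along the path the bonds change in one stage.

Take the breaking bond next. The path opens with an O5-C7 distance of 1.44 Å at the reactant end of the path, and the saddle point has an O5-C7 distance of 1.99 Å at the transition state. The forecast of 2.05 Å for O5-C7 proved 0.06 Å too long, which counts as a hit.

On the forming side, the path ends with an N4-C2 distance of 1.47 Å at the product end of the path, and the saddle point has an N4-C2 distance of 2.16 Å at the transition state. The forecast of 2.30 Å for N4-C2 proved 0.14 Å too long, which counts as a hit.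

Now the energy of the step. Unless the sentence names something else, read every energy as electronic energy at ωB97M-V/def2-TZVP on geometries from B3LYP-D3(BJ)/def2-SVP in the gas phase and every barrier as measured from the minimum at the reactant end of the path. The calculation gives a -10.6 kcal/mol reaction energy at ωB97M-V/def2-TZVP//B3LYP-D3(BJ)/def2-SVP in the gas phase, in electronic energy, between the minima at the two ends of the path. The climb to the saddle point comes out as a barrier of 41.5 kcal/mol at ωB97M-V/def2-TZVP//B3LYP-D3(BJ)/def2-SVP in the gas phase, in electronic energy, above the minimum at the reactant end of the path. The blind forecast of 27.0 kcal/mol for the barrier in electronic energy above the minimum at the reactant end of the path at ωB97M-V/def2-TZVP//B3LYP-D3(BJ)/def2-SVP in the gas phase proved 14.5 kcal/mol too low.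

That leaves the question of how far the bonds have come. Here bond orders are Wiberg bond orders in the IAO basis and charges are IAO charges, at B3LYP-D3(BJ)/def2-SVP. The saddle point has N4-C2 with a bond order of 0.32 at the transition state and O5-C7 with a bond order of 0.37. Around C6 stand C6-O5 with a bond order of 1.38 and N4-C6 with a bond order of 1.51. In the allyl part stand C7-C8 with a bond order of 1.46 and C8-C2 with a bond order of 1.42. N4-C2 stands at 33% of its change in bond order, and O5-C7 stands at 60% of its change in bond order. At the transition state, O5-C7 is further along than N4-C2. The two forming and breaking bonds have made 47% of their change in bond order on average at the transition state. The blind forecast that the transition state would be early does not hold: the saddle point is central.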